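Bonds to make in `COC(=O)[CH:7]=[N+:1]=[N-:6].C[C:5](C1CC1)=[S:2]>>COC(=O)[C@@H:7]1[N:1]=[N:6][C@@:5](C)(C2CC2)[S:2]1`: C7-S2 and N6-C5. As drawn, from left to right, this step is a 1,3-dipolar cycloaddition of a diazo compound to a thiocarbonyl group. No pair of atoms joined on the left ends up apart on the right, and the other changes visible in the drawing are in bond order: C7-N1 drops to a single bond, and S2-C5 drops to a single bond. As drawn, N1 and N6 share a double bond on the left and on the right.

The diazo compound is a methyl ester. C7 carries one hydrogen and the ester carbonyl carbon, and it is double-bonded to N1. N1 stands in the middle of the chain C7, N1, N6 with a formal positive charge, and N6 at the end of that chain has a formal negative charge. The thiocarbonyl partner is a thioketone: C5 is double-bonded to S2 and carries a methyl group and a cyclopropyl group, so C5 has no hydrogen.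

The drawing says which end goes where: C7, the carbon end of the diazo chain, takes the sulfur, and N6, the nitrogen end, takes the thiocarbonyl carbon. At the transition state the five reacting atoms form a ring, and the ester carbonyl group is s-cis to the C7-N1 bond. The ester group and the cyclopropyl ring hold no bond on the list of changes.

The product has a new five-membered ring of C7, N1, N6, C5 and S2, closed by C7-S2 and N6-C5, and the formal charges are gone. C7 now bears its hydrogen, the ester group, N1 and S2; C5 bears the methyl group, the cyclopropyl group, S2 and N6, and both atoms are drawn as stereocentres.

Counted from the separated molecules: electronic energies, gas phase, geometries from B3LYP-D3(BJ)/def2-SVP throughout. This step's barrier reads 7.8 kcal/mol at B3LYP-D3(BJ)/def2-SVP and 11.5 kcal/mol at B3LYP-D3(BJ)/def2-TZVP, a move by +3.7 kcal/mol. Over 34 steps of the class, computed alike, that change has a median of +3.1 kcal/mol; its middle eight tenths run from +2.2 kcal/mol to +4.0 kcal/mol: this step lies inside that span. A next step of this class computed alike: its barrier at B3LYP-D3(BJ)/def2-SVP plus the class's median, give or take 0.9 kcal/mol, is what to expect at B3LYP-D3(BJ)/def2-TZVP: it held in eight of ten or more of these steps. For this step too the sum came within the allowance: 10.9 kcal/mol, 0.6 kcal/mol from its barrier at B3LYP-D3(BJ)/def2-TZVP; with nothing added the two barriers lie 3.7 kcal/mol apart; this step is itself among the 34 steps counted.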